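`CC(=O)[N-:9][N+:8](C)=[CH2:5].C1CC1[C:6]#[CH:7]>>CC(=O)[N:9]1[N:8](C)[CH2:5][CH:7]=[C:6]1C1CC1`

`CC(=O)[N-:9][N+:8](C)=[CH2:5].C[C:6]#[CH:7]>>CC(=O)[N:9]1[N:8](C)[CH2:5][CH:7]=[C:6]1C`

Read from left to right, both reactions drawn here are of one class: each is a 1,3-dipolar cycloaddition of an azomethine imine to an alkyne.

The single change between the two structures is the group on C6: a cyclopropyl group in the cyclopropyl member, a methyl group in the methyl member. The azomethine imine is the same molecule in both members. Its C5 is a methylene end, double-bonded to N8; N8 carries the positive formal charge and a methyl group; N9, bonded to N8, carries the negative formal charge and an acetyl group. The partner in each member is a terminal alkyne, with C6 and C7 joined by a triple bond and a hydrogen on C7. In both members two bonds form, C5-C7 and N9-C6, and no bond breaks as drawn. C5-N8 drops to a single bond, and C7-C6 drops to a double bond. The changed group sits on C6, an atom that gains a bond. Each product is a neutral five-membered ring of two adjacent nitrogen atoms and three carbon atoms, with one carbon-carbon double bond. In it, N9 bears the acetyl group, N8 bears the methyl group, C5 stands between N8 and C7, and the changed group stays on C6, next to N9.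

Electronic energy and the level B3LYP-D3(BJ)/def2-SVP hold for every barrier here; at 1.0 kcal/mol or less a gap counts as too close to call; the energies in both media rest on the geometries optimised in the gas phase; both members' barriers are counted from the separated molecules. In the gas phase, the cyclopropyl member has a barrier of 5.8 kcal/mol and the methyl member one of 8.8 kcal/mol: the two lie 3.0 kcal/mol apart, and the cyclopropyl member has the lower barrier. The cyclopropyl member comes to a barrier of 8.1 kcal/mol in a conductor-like polarizable continuum model of acetonitrile, the methyl member to one of 11.0 kcal/mol: the two lie 2.9 kcal/mol apart, and the cyclopropyl member has the lower barrier. Between the gas phase and the conductor-like model of acetonitrile the two barriers move by +2.3 kcal/mol (the cyclopropyl member) and +2.2 kcal/mol (the methyl member); the methyl member's barrier less the cyclopropyl member's makes a gap of +3.0 kcal/mol before the change and of +2.9 kcal/mol after, a move of 0.1 kcal/mol. With 57 pairs of 70 reactions of this class counted, a barrier's move has a median size of 2.3 kcal/mol, a gap's move one of 0.5 kcal/mol, and eight of ten gaps move by no more than 0.9 kcal/mol; the order that is called in the gas phase, in 42 pairs, stands in the conductor-like model of acetonitrile in 36, is turned round in none and is too close to call in 6; the count holds this pair too. Where a further pair of the class comes in, the gap in the gas phase carries over to the conductor-like model of acetonitrile as it is, within 0.9 kcal/mol in eight cases of ten; the barriers themselves move at least twice as far: 2.3 kcal/mol in the median against 0.5 kcal/mol; these numbers leave aside how near the continuum model comes to the truth. Worked on this pair: a move of 0.1 kcal/mol, within the 0.9 kcal/mol that eight of ten keep; the order of the two holds, with the cyclopropyl member the lower in the gas phase as in the conductor-like model of acetonitrile.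

How often such an estimate holds was counted on some computed cases of the class; for further cases it may hold less often.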